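Which bonds change when this amine borane meets this imine, and how high is the barrier of the step?

Start with the groups on the reacting atoms, as drawn: `[BH3-:4][NH3+:6].CC(=O)OCC/[CH:1]=[N:8]/C>>[BH2:4][NH2:6].CC(=O)OCC[CH2:1][NH:8]C`. As drawn, from left to right, this step is a transfer of two hydrogens from an amine borane to an imine.

Take the amine borane. Boron B4 carries a formal negative charge and three hydrogens, H4 among them. Nitrogen N6, bonded to B4, carries a formal positive charge and three hydrogens, H6 among them. In the imine, C1 is double-bonded to N8, and N8 bears a methyl group. C1 bears one hydrogen and a chain of two methylene groups that ends at the oxygen of an acetate ester. H4 passes from B4 to C1: B4-H4 breaks and H4-C1 forms. H6 passes from N6 to N8: H6-N6 breaks and H6-N8 forms. C1-N8 drops to a single bond. On the right stand `[BH2:4][NH2:6]`, with two hydrogens each on B4 and N6 and no formal charges, and the amine `C[NH:8][CH2:1]CCOC(C)=O`, where C1 is a methylene carbon and N8 carries the former H6.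

Barriers are heights above the separated molecules; barriers are told in electronic energy, at B3LYP-D3(BJ)/def2-SVP; a solvent model enters by single points alone, on the geometries optimised in the gas phase. For this step the calculation gives a barrier of 3.1 kcal/mol in the gas phase and of 13.1 kcal/mol in a conductor-like polarizable continuum model of acetonitrile: a change of +10.0 kcal/mol. With 117 steps of this class counted, the shift of the barrier has +9.4 kcal/mol as its median and +6.9 kcal/mol to +11.1 kcal/mol as the span of eight in ten; this step, itself counted, lies within that span. As for a further step of this class, the estimate of the barrier in the conductor-like model of acetonitrile is the value in the gas phase plus 9.4 kcal/mol, plus or minus 2.5 kcal/mol (so far does the span reach from its median); that margin is on the change of medium alone. Worked through for this step, 3.1 kcal/mol plus 9.4 kcal/mol equals 12.5 kcal/mol; computed in the conductor-like model of acetonitrile, the barrier is 13.1 kcal/mol, and that leaves 0.6 kcal/mol, inside the margin; had nothing been added, 10.0 kcal/mol would lie between the two. B3LYP-D3(BJ)/def2-SVP puts this step's gas-phase barrier too low: on the same geometries ωB97M-V/def2-TZVP gives 11.3 kcal/mol.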